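`N#Cc1cccc([N:5]=[N+:2]=[N-:7])c1.C[C:8](CC#N)=[CH2:6]`

Note to self, bonds to make: N5-C6 and N7-C8. Nothing breaks outright as drawn: C6-C8 drops to a single bond, and N5-N2 drops to a single bond.

The step as drawn: `N#Cc1cccc([N:5]=[N+:2]=[N-:7])c1.C[C:8](CC#N)=[CH2:6]>>C[C@@:8]1(CC#N)[N:7]=[N:2][N:5](c2cccc(C#N)c2)[CH2:6]1`. As drawn, from left to right, this step is a 1,3-dipolar cycloaddition of an azide to an alkene.

Reading the left side atom by atom. N5 carries the aryl ring, and the cyano group on that ring stands meta to N5. N2 is the middle nitrogen, with the formal plus charge. N7 is the terminal nitrogen, with the formal minus charge, and it has no substituent. On the other partner, C6 is the methylene end of the double bond, and C8 carries a methyl group and a cyanomethyl group. So the aryl-bearing nitrogen has to bond to the methylene end, and the terminal nitrogen to the substituted carbon.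

Now the right side. It has a ring of five atoms, three nitrogens in a row and two carbons. Going round it: N5 is bonded to C6 and to N2, N2 is doubly bonded to N7, N7 is bonded to C8, and C8 is bonded to C6. The aryl ring stays on N5, and C8 keeps its methyl and cyanomethyl groups as a stereocentre. Both cyano groups stand unchanged on the two sides.

Time to walk the path, starting from the azide and alkene side. What follows is electronic energy at B3LYP-D3(BJ)/def2-SVP in the gas phase, with each barrier counted from the complex of the two partners, wherever nothing else is named. The bond orders are of Wiberg's kind, in the IAO basis.

The atoms to watch are N5, C6, N7 and C8: at 4% of the stretch of the path in which the bonds change, the electronic energy at B3LYP-D3(BJ)/def2-SVP in the gas phase is 11.4 kcal/mol above the complex of the two partners, with N5-C6 at 2.48 Å (bond order 0.07), N7-C8 at 2.56 Å (0.05).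

How high is the barrier? The calculation finds a barrier that comes to 20.5 kcal/mol in electronic energy above the complex of the two partners at B3LYP-D3(BJ)/def2-SVP in the gas phase. Beside it stands a barrier that comes to 24.5 kcal/mol in electronic energy above the complex of the two partners at ωB97M-V/def2-TZVP//B3LYP-D3(BJ)/def2-SVP in the gas phase.

Where does the transition state lie? The transition state comes at 42% of the stretch of the path in which the bonds change.

How far have the two forming bonds come at the transition state? At the transition state the two forming bonds stand, on average, at 35% of their change in bond order; under 40% counts as early and over 60% as late, so it is early; the per cent of the stretch measures something else, the place on the way.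

At the transition state, look again at N5-C6 and N7-C8: at 42% of the stretch of the path in which the bonds change, the electronic energy at B3LYP-D3(BJ)/def2-SVP in the gas phase is 20.5 kcal/mol above the complex of the two partners, with N5-C6 at 2.14 Å (bond order 0.34), N7-C8 at 2.14 Å (0.35).

At 42% of that stretch the path is not yet at its end: the energy there lies 42.1 kcal/mol above the minimum at the product end of the path. The step has a reaction energy of -21.6 kcal/mol in electronic energy between the minima at the two ends of the path at B3LYP-D3(BJ)/def2-SVP in the gas phase.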